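`C[C@@H:3](c1c(F)c(F)c(F)c(F)c1F)[c:2]1[n:7][o:6][c:1](=O)[o:5]1>>C[C@@H:3](c1c(F)c(F)c(F)c(F)c1F)[N:7]=[C:2]=[O:5].O=[C:1]=[O:6]`

`CC[C@@H:3](C)[c:2]1[n:7][o:6][c:1](=O)[o:5]1>>CC[C@@H:3](C)[N:7]=[C:2]=[O:5].O=[C:1]=[O:6]`

As drawn, from left to right, either reaction is a loss of carbon dioxide from a dioxazolone to an isocyanate (the Lossen type).

One swap separates these two: on C3, the pentafluorophenyl member carries a pentafluorophenyl group where the ethyl member carries an ethyl group. The rest of the substitution at C3 is shared, a methyl group and a hydrogen, and in each reactant C3 is bonded to C2 of the heterocycle.

Note for later: the pentafluorophenyl group is a six-membered carbon ring joined through one ring carbon, with fluorine on each of the other five. The ethyl group is a plain two-carbon chain.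

Each reactant holds a five-membered ring of two carbons, two oxygens and one nitrogen, with a carbonyl group on one of the ring carbons. Walking the ring by labels: C2, N7, O6, C1, O5, and back to C2. The carbonyl oxygen on C1 has no label.

The bond changes are identical in the pentafluorophenyl member and the ethyl member. C3-N7 forms. C3-C2 breaks, N7-O6 breaks and C1-O5 breaks. C2-O5 rises to a double bond, and O6-C1 rises to a double bond.

The varied group therefore sits directly on a reacting atom: C3 gains one bond and loses one, and the group itself stays outside the ring that comes apart.

Each member gives two products: an isocyanate, with the chain C3, N7, C2, O5, and carbon dioxide, built from C1, O6 and the carbonyl oxygen.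

Both members' barriers are counted from the reactant at its lowest located minimum; two barriers that lie 1.0 kcal/mol or less apart count as too close to call; the numbers compared are electronic energies at B3LYP-D3(BJ)/def2-SVP; each structure is the one optimised in the gas phase, with the solvent model added by a single-point calculation.

For the pentafluorophenyl member the barrier in the gas phase is 38.2 kcal/mol, for the ethyl member it is 36.8 kcal/mol; the gap is 1.4 kcal/mol, and the lower barrier is the ethyl member's.

The barriers in a conductor-like polarizable continuum model of acetonitrile are 39.2 kcal/mol for the pentafluorophenyl member and 37.7 kcal/mol for the ethyl member: the two lie 1.5 kcal/mol apart, and the ethyl member has the lower barrier.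

With the change of medium the pentafluorophenyl member's barrier moves by +1.0 kcal/mol and the ethyl member's by +0.9 kcal/mol; with its sign, as the ethyl member's barrier less the pentafluorophenyl member's, the gap reads -1.4 kcal/mol and then -1.5 kcal/mol: a move of 0.1 kcal/mol.

Across 269 counted pairs of 190 reactions in this class, barriers move by 0.7 kcal/mol in the median, gaps by 0.4 kcal/mol, each taken without its sign; in eight of ten pairs the gap moves by 0.9 kcal/mol at most; of the 63 pairs whose gap is called in the gas phase, the order in the conductor-like model of acetonitrile is the same in 51, the reverse in none and too close to call in 12; this pair is one of those counted.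

Where a further pair of the class comes in, the gap in the gas phase stands for the gap in the conductor-like model of acetonitrile, give or take 0.9 kcal/mol in eight cases of ten; a barrier by itself moves by 0.7 kcal/mol in the median, more than a gap (0.4 kcal/mol) but less than twice as far; these numbers leave aside how near the continuum model comes to the truth.

For this pair the gap's move is 0.1 kcal/mol: within the 0.9 kcal/mol that covers eight cases of ten; the order of the two holds, with the ethyl member the lower in the gas phase as in the conductor-like model of acetonitrile.

How often such an estimate holds was counted on some computed cases of the class; for further cases it may hold less often.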